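I begin with the drawing: `C[C@H](C[OH:5])[C@]1(C)SC(N[C@H]2C[C@H]3C[C@@H]2CC3=O)=NC1=O.Cn1cc[n+:8]([C:9](C)=O)c1.CC(=O)[O-:3]>>C[C@H](C[O:5][C:9](C)=O)[C@]1(C)SC(N[C@H]2C[C@H]3C[C@@H]2CC3=O)=NC1=O.CC(=O)[OH:3].Cn1cc[n:8]c1`. I read the left side. The substrate carries a primary hydroxyl group on its side chain, and O5 bears H5. Its five-membered ring with sulfur and its bicyclic ketone hold none of the named atoms. The acetyl methylimidazolium has its acetyl carbon C9 on the ring nitrogen N8, and that ring carries a positive charge. The acetate carries a negative charge on O3. Now the right side. The ester group joins O5 to C9. The former H5 sits on O3 in acetic acid. N8 is bare in a neutral methylimidazole. The formal charges of the left side are gone on the right. I list the bonds. O5-C9 forms. H5-O3 forms. C9-N8 breaks. O5-H5 breaks. The step is an acyl transfer from an acyl imidazolium ion to an alcohol, with a carboxylate taking the proton.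

Before any number, I take the reasoning of a forecaster. The forecaster saw the drawings, the bonds that change, the method and what was asked, and no number. The forecaster judged C9 very electrophilic and the leaving group excellent. It reasoned that the attraction of the two ions would bind the reactants tightly, and that this would offset some of that reactivity. The forecaster expected the transition state to sit at the addition of O5 to C9. That carbon should be partly pyramidal there. The forecaster thought proton transfer would advance only once O5 was committed to C9. It pictured the proton as strongly shared, and nearer O5 than O3. The forecaster expected the cost to lie mainly in reorganising the ion pair and bending the acyl group. The growing carbon-oxygen bond and the proton donation should repay part of it.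

Now I need an energy. The measure is gas-phase electronic energy, from the path's first minimum; at the reactant end the molecules form a single complex. The geometries and energies were obtained with OrbMol v2, which is a neural network potential. The potential approximates ωB97M-V with def2-TZVPD. The electronic energies were corrected by a small network taught on like steps at the potential's target DFT level.

What is the barrier? The computation shows a 7.9 kcal/mol barrier. The blind guess of 12.0 kcal/mol for the barrier turned out 4.1 kcal/mol too high. Next comes a reaction energy of -28.7 kcal/mol from start to end of the path, where the products lie together as one complex. I write that down and move on. Only one starting conformer and arrangement of the partners was followed.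

Now the geometry, one bond at a time. I take the new bond at the acyl carbon. I find an O5-C9 distance of 1.93 Å in the transition structure. The forecast of 1.80 Å for O5-C9 came out 0.13 Å too short. For the ester I read O5-C9 measuring 1.35 Å at the product end of the path.

Then the bond to the ring nitrogen. I note a C9-N8 length of 1.44 Å at the reactant end and C9-N8 measuring 1.51 Å in the transition state.

Then the new bond at acetate oxygen. Here I note H5-O3 at 1.14 Å in the transition state and H5-O3 measuring 1.02 Å at the product end of the path.

I want bond orders too. The Wiberg bond orders stem from GFN2-xTB. The heavy atoms give an O5-C9 bond order of 0.35 in the transition state and a C9-N8 bond order of 0.83. The proton gives an H5-O3 bond order of 0.51 and an O5-H5 bond order of 0.32.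

One length remains, the hydroxyl bond. I read O5-H5 measuring 1.00 Å at the path's reactant end and O5-H5 measuring 1.29 Å in the transition state. The forecast of 1.15 Å for O5-H5 was 0.14 Å too short. The proton is already nearer O3 in the transition state, so the guess that it would be nearer O5 did not hold. Electronic energies include no zero-point energy, and a hydrogen moves in this step. A hydrogen bond that is not drawn joins the former H5 to N8 at the end. The path ends with the imidazole off the carbon, and a shallow adduct in between cannot be ruled out at the reference level.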